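`O=[C:8]=[C:1](F)F.Cl[C:7]#[CH:3]>>O=[C:8]1[C:1](F)(F)[CH:3]=[C:7]1Cl`

`O=[C:8]=[C:1](F)F.FC(F)(F)[C:7]#[CH:3]>>O=[C:8]1[C:1](F)(F)[CH:3]=[C:7]1C(F)(F)F`

One class holds both reactions shown: taken from left to right as drawn, either one is a [2+2] cycloaddition of a ketene with an alkyne to a cyclobutenone.

Common to both reactions is the ketene on the left-hand side, with its oxygen on C8 and its two fluorines on C1. Beside it stands an alkyne with one hydrogen on C3 and one substituent on C7. The right-hand side of each member is a single molecule, a cyclobutenone with a four-membered carbon ring. Two bonds form: C1-C3 joins the fluorine-bearing carbon of the ketene to the hydrogen-bearing end of the alkyne, and C8-C7 joins the carbonyl carbon to the substituted end. C1-C8, a double bond on the left-hand side, drops to a single bond. C7-C3, a triple bond on the left-hand side, stands as the double bond of the ring on the right-hand side. The one group that is changed is the substituent on C7: a chlorine atom in the chloro member, a trifluoromethyl group in the trifluoromethyl member, attached through its own carbon. On the left-hand side this group stands directly on an alkyne carbon whose bonds change. On the right-hand side it stands on that same atom, C7, a ring atom bonded to C8 and doubly bonded to C3.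

Neither the kind of energy nor the medium changes: each number is an electronic reaction energy in the gas phase; one definition serves both members: right-hand side less left-hand side, taken between the separate, relaxed molecules of the two sides; structures are not part of the comparison: reactants and products are those optimised at B3LYP-D3(BJ)/def2-SVP for both levels; two reaction energies within 1.0 kcal/mol of each other are too close to call; otherwise the more negative one is named as the lower.

The chloro member has a reaction energy of -73.9 kcal/mol at M06-2X/def2-TZVP, the trifluoromethyl member one of -69.9 kcal/mol; the difference comes to 4.0 kcal/mol, and the lower value belongs to the chloro member.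

For the reaction energy at ωB97M-V/def2-TZVP the calculation returns -77.8 kcal/mol for the chloro member and -73.3 kcal/mol for the trifluoromethyl member, so that the chloro member lies 4.5 kcal/mol lower.

Run the trifluoromethyl member's reaction forwards and the chloro member's backwards, on paper: the energy of that exchange is the trifluoromethyl member's reaction energy less the chloro member's.

Between M06-2X/def2-TZVP and ωB97M-V/def2-TZVP the shifts in reaction energy are -3.9 kcal/mol for the chloro member, -3.4 kcal/mol for the trifluoromethyl member; the difference reads +4.0 kcal/mol at M06-2X/def2-TZVP and +4.5 kcal/mol at ωB97M-V/def2-TZVP and so changes by 0.5 kcal/mol.

The count for this class covers 83 pairs built from 74 reactions: a pair's difference changes by a median of 0.3 kcal/mol, against 3.8 kcal/mol for a reaction energy alone, both as sizes; in eight pairs out of ten the change is 0.6 kcal/mol or less; a lower member is named at M06-2X/def2-TZVP in 76 pairs; at ωB97M-V/def2-TZVP that member stays lower in 72, gives way in none, and the call is too close in 4; this pair is one of the pairs counted for the class.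

For a pair of the class that was not counted, take the difference as it stands at M06-2X/def2-TZVP and use that value at ωB97M-V/def2-TZVP: eight pairs out of ten stay within 0.6 kcal/mol; the ranking is kept in 72 of 76 ranked pairs; single reaction energies are shifted at least twice as much, 3.8 kcal/mol against 0.3 kcal/mol in the median; agreement between the two settings is counted; the accuracy of either level is a separate matter.

Carried over unchanged, this pair's difference would be off by 0.5 kcal/mol, within the 0.6 kcal/mol allowed; the chloro member stays the lower member, at M06-2X/def2-TZVP and at ωB97M-V/def2-TZVP.

How often such an estimate holds was counted on some computed cases of the class; for further cases it may hold less often.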